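`C[C:5]1=[C:8](c2cccc([N+](=O)[O-])c2)[CH2:9][S:1](=O)(=O)[CH2:2]1>>C[C:5]([C:8](c1cccc([N+](=O)[O-])c1)=[CH2:9])=[CH2:2].O=[S:1]=O`

`C[C:5]1=[C:8](F)[CH2:9][S:1](=O)(=O)[CH2:2]1>>C[C:5]([C:8](F)=[CH2:9])=[CH2:2].O=[S:1]=O`

Taken from left to right as drawn, the one reaction is a cheletropic loss of sulfur dioxide from a 3-sulfolene to a diene and so is the other.

The 3-nitrophenyl member and the fluoro member share one skeleton on the left-hand side: a single molecule whose five-membered ring runs S1, C2, C5, C8, C9 and back to S1, with two oxygen atoms on S1, a double bond between C5 and C8, and a methyl group on C5. On the right-hand side each member has two separate molecules, an open-chain diene and sulfur dioxide, and S1 is the sulfur atom of the sulfur dioxide. In both members C9-S1 and C2-S1 break. C9-C8 rises to a double bond, and C5-C2 rises to a double bond. C8-C5 drops to a single bond. The carbon chain of the diene reads C2, C5, C8, C9, with methylene ends at C2 and C9. The one change from member to member is the group on C8: a 3-nitrophenyl ring, attached through a ring carbon, in the 3-nitrophenyl member, and a fluorine atom in the fluoro member. On the left-hand side this group stands on a ring atom of the double bond, next to C9, which is bonded to S1. On the right-hand side it stands on C8 as an inner carbon of the diene. The nitro group lies at the meta position of the 3-nitrophenyl ring, away from every bond that changes.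

One definition serves both members: right-hand side less left-hand side, taken between the separate, relaxed molecules of the two sides; only the level changes; the reaction energies stay electronic and in the gas phase; reaction energies are ranked with their signs, the more negative being the lower, and not ranked at 1.0 kcal/mol or less apart; structures are not part of the comparison: reactants and products are those optimised at B3LYP-D3(BJ)/def2-SVP for both levels.

At M06-2X/def2-TZVP the reaction energy of the 3-nitrophenyl member is 18.0 kcal/mol and that of the fluoro member 14.3 kcal/mol; the difference comes to 3.7 kcal/mol, and the lower value belongs to the fluoro member.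

Taken at ωB97M-V/def2-TZVP, the reaction energy is 18.7 kcal/mol in the 3-nitrophenyl member's case and 15.1 kcal/mol in the fluoro member's; the two differ by 3.6 kcal/mol, with the fluoro member the lower.

Subtracting the 3-nitrophenyl member's reaction energy from the fluoro member's gives the energy of a formal exchange: the fluoro member's reaction forwards, the 3-nitrophenyl member's backwards.

The shifts from M06-2X/def2-TZVP to ωB97M-V/def2-TZVP are +0.7 kcal/mol (the 3-nitrophenyl member) and +0.8 kcal/mol (the fluoro member); the difference reads -3.7 kcal/mol at M06-2X/def2-TZVP and -3.6 kcal/mol at ωB97M-V/def2-TZVP and so changes by 0.1 kcal/mol.

For this class the count runs over 397 pairs, which draw on 293 reactions: this change of level shifts a reaction energy by 0.9 kcal/mol and the difference within a pair by 0.2 kcal/mol, median sizes; in eight pairs out of ten the difference changes by at most 0.5 kcal/mol; a lower member is named at M06-2X/def2-TZVP in 300 pairs; at ωB97M-V/def2-TZVP that member stays lower in 285, gives way in none, and the call is too close in 15; that count includes this pair.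

If the pair is a new one of this class, take the difference as it stands at M06-2X/def2-TZVP and use that value at ωB97M-V/def2-TZVP: eight pairs out of ten stay within 0.5 kcal/mol; of the 300 ranked pairs the ranking survives in 285; single reaction energies are shifted at least twice as much, 0.9 kcal/mol against 0.2 kcal/mol in the median; whether either level is right in itself, these counts do not say.

This pair: a change of 0.1 kcal/mol in the difference, within the 0.5 kcal/mol that covers eight pairs in ten; at M06-2X/def2-TZVP as at ωB97M-V/def2-TZVP, the lower reaction energy belongs to the fluoro member.

How often such an estimate holds was counted on some computed cases of the class; for further cases it may hold less often.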